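Question: which bonds change between the two sides of this step, between which labelled atoms, and what stands at those atoms?

The ring in which the bonds change is the six-membered ring of the sultine `N#Cc1cccc([C@@H:7]2[CH:5]=[CH:1][CH2:4][S@@:9](=O)[O:8]2)c1`, which runs from C7 through C5, C1, C4, S9 and O8 back to C7; the product side holds two molecules, the diene `N#Cc1cccc(/[CH:7]=[CH:5]\[CH:1]=[CH2:4])c1` and sulfur dioxide `O=[S:9]=[O:8]`. The step drawn here, read from left to right, is a retro-hetero-Diels-Alder loss of sulfur dioxide from a sultine to a diene.

Two bonds of the ring break: C4-S9 and C7-O8. No bond forms between atoms that were apart in the sultine; what is new on the product side are double bonds between atoms already joined. C4-C1 rises to a double bond. C5-C7 rises to a double bond. C1-C5, the double bond of the ring, drops to a single bond. O8-S9 rises to a double bond, and the sulfur dioxide consists of S9, O8 and the unlabelled oxygen that stands doubly bonded to S9 outside the ring of the sultine.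

A cyanophenyl ring sits at C7, with its cyano group meta to the point of attachment. C4 is a methylene group in the ring and becomes the terminal methylene of the diene, an open chain of the four carbons C7, C5, C1 and C4. Across C5-C7 the drawing places the cyanophenyl ring and C1 cis to each other. The sultine is drawn with a defined configuration at C7 and at S9; the product side has neither stereocentre.

The geometries, the harmonic frequencies and the energies all come from one level, B3LYP-D3(BJ)/def2-SVP in the gas phase; the class is one in which one molecule becomes two; each reaction energy is the difference between the separate, relaxed molecules of the two sides: what the product side has, less what the reactant side has; 298.15 K, every species an ideal gas at 1 atm. The electronic reaction energy of this step, 12.4 kcal/mol, becomes -3.1 kcal/mol in free energy: the correction amounts to -15.5 kcal/mol. -13.5 kcal/mol is the entropy term by itself: splitting one molecule into two trades vibration for translation and rotation; the remaining -2.0 kcal/mol of the correction comes from zero-point energy and thermal enthalpy. Taking every class together, over 8,144 computed steps in which one molecule becomes two, none larger than 24 non-hydrogen atoms, -15.1 kcal/mol is the median correction, and from -17.1 kcal/mol to -13.3 kcal/mol lie four in five; where no class is known, take 15.1 kcal/mol off the electronic reaction energy and keep a margin of 2.0 kcal/mol. The margin is too narrow for some kinds of splitting, though, which take off about 18 kcal/mol. -16.3 kcal/mol is the median correction of 326 counted steps of this one class; four in five of them lie from -17.0 kcal/mol to -15.7 kcal/mol; this step's own correction lies over that range. The finer rule puts the reaction energy in free energy of a further step of the class at its electronic reaction energy less 16.3 kcal/mol, margin 0.7 kcal/mol (how far that range reaches from its median); a margin here is on the correction alone, not on the reaction energy's own accuracy. On this step the coarser rule gives -2.7 kcal/mol against -3.1 kcal/mol computed: 0.4 kcal/mol apart, inside the coarser rule's margin of 2.0 kcal/mol. With the class's median instead, 12.4 kcal/mol less 16.3 kcal/mol makes -3.9 kcal/mol, 0.8 kcal/mol away from the computed -3.1 kcal/mol, outside the class's margin of 0.7 kcal/mol; here the coarser rule comes nearer. Oxidised sulfur needs a larger basis than def2-SVP. With the geometries unchanged, a better level, ωB97M-V/def2-TZVP, gives this step an electronic reaction energy of +8.2 kcal/mol.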